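`C=[C:8]([OH:9])/[C:7](C)=[CH:6]\C`

Start with the groups you can read off the drawing: on C8 you find a hydroxyl group, O9, and a methylene end; on C7, next to it, a methyl group; on C6, a methyl group and one hydrogen, as `C=[C:8]([OH:9])/[C:7](C)=[CH:6]\C>>C=[C:8]=[C:7](C)[C@H:6](C)[OH:9]` shows. The steps classed with this one are steps that start from one molecule, taken from two public data sets and computed anew; they share one pattern of bonds with it: a carbon-oxygen bond forms, a carbon-oxygen bond breaks, a carbon-carbon single bond becomes a double bond and a carbon-carbon double bond becomes a single bond. The class takes in which changing bonds share an atom and leaves out all else in a structure; in size the members go up to 10 non-hydrogen atoms.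

What kind of molecule do you have in front of you? The reactant is a diene with its hydroxyl group on an inner carbon: C8 is double-bonded to the methylene end and single-bonded to C7, and C7 is double-bonded to C6. Where does O9 go? It leaves C8 and ends up on C6. The bond C8-O9 breaks and the new bond C6-O9 forms. In the same step, C7-C6 drops to a single bond and C8-C7 rises to a double bond. At the saddle point, C6, C7, C8 and O9 form a ring of four atoms. And what is new in the product? It is an allene: C8 now bears two double bonds, one to C7 and one to the methylene end, and no oxygen. C6 now bears the hydroxyl group beside its methyl group and its hydrogen, and it is a stereocentre, drawn with one configuration.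

Electronic energies in the gas phase, barriers from the minimum at the reactant end of the path; both levels on geometries from B3LYP-D3(BJ)/def2-SVP. From M06-2X/def2-TZVP to ωB97M-V/def2-TZVP this step's barrier goes from 85.4 kcal/mol to 81.7 kcal/mol: by -3.7 kcal/mol. Over 302 steps of the class, computed alike, that change has a median of -3.6 kcal/mol; its middle eight tenths run from -4.7 kcal/mol to -2.9 kcal/mol: this step lies inside that span. For a next step of this class computed alike, add the class's median to its barrier at M06-2X/def2-TZVP and allow 1.1 kcal/mol either way for the barrier at ωB97M-V/def2-TZVP: it held in eight of ten or more of these steps. Two distances for this step: 3.7 kcal/mol between its barriers at M06-2X/def2-TZVP and at ωB97M-V/def2-TZVP as they stand, 0.1 kcal/mol once the median is added (81.8 kcal/mol): the latter is within the allowance. This step is one of the 302 steps counted.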